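Question: for the addition of `O=C1C=CC(=O)O1` to the diene `C=CC(=C)C1CC1`, say what is meant by the barrier, and from which starting point, at which level of theory and in which medium it is quoted.

Answer. The labelled reaction is `C1CC1[C:5]([CH:9]=[CH2:8])=[CH2:7].O=C1OC(=O)[CH:3]=[CH:6]1>>O=C1OC(=O)[C@H:3]2[CH2:7][C:5](C3CC3)=[CH:9][CH2:8][C@@H:6]12`. Two bonds have to be made, and they join the two molecules: C8-C6 forms and C7-C3 forms. Within the diene, C8-C9 drops to a single bond and C5-C7 drops to a single bond, while C9-C5 rises to a double bond. In the anhydride, C6-C3 drops to a single bond. No bond breaks outright. At the transition state the reacting atoms form a ring of six atoms, and the approach is endo. The cyclopropyl group stays attached to C5 throughout, and the anhydride ring is carried intact into the product `O=C1OC(=O)[C@@H]2CC=C(C3CC3)C[C@H]12`.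

One saddle point is at issue. How high does it lie? From where is the height counted? What do other levels of theory give on the same geometries? What does a surrounding medium change?

A convention comes before any energy: unless something else is named, an energy here is an electronic energy at ωB97M-V/def2-TZVP on geometries from B3LYP-D3(BJ)/def2-SVP in the gas phase, and a barrier is counted from the separated molecules. Under that convention the calculation finds a barrier of 10.3 kcal/mol in electronic energy above the separated molecules at ωB97M-V/def2-TZVP//B3LYP-D3(BJ)/def2-SVP in the gas phase.

Now the starting point of the count. The two partners can meet in a complex on the way to the saddle point, and that complex is a second zero. Counted from it, the same saddle point has a barrier of 14.5 kcal/mol in electronic energy above the complex of the two partners at ωB97M-V/def2-TZVP//B3LYP-D3(BJ)/def2-SVP in the gas phase. At the level of the geometries, counted from the complex of the two partners the barrier in electronic energy at B3LYP-D3(BJ)/def2-SVP in the gas phase is 7.4 kcal/mol higher than counted from the separated molecules. One caution: in a basis of this size each partner borrows the other's basis functions once the two are close, which lowers the complex and the transition state by a few kcal/mol against the separated molecules (basis-set superposition).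

Next the level of theory. The structures stay fixed and only the energy is evaluated anew: with the saddle point and the minima on both sides kept as optimised at B3LYP-D3(BJ)/def2-SVP, the barrier in electronic energy above the separated molecules in the gas phase comes to 2.5 kcal/mol at B3LYP-D3(BJ)/def2-SVP, 2.2 kcal/mol at B3LYP-D3(BJ)/6-31G(d), 7.2 kcal/mol at ωB97X-D/def2-SVP and 10.3 kcal/mol at ωB97M-V/def2-TZVP. Set against the level of the geometries, in electronic energy in the gas phase, the change from B3LYP-D3(BJ)/def2-SVP to B3LYP-D3(BJ)/6-31G(d)//B3LYP-D3(BJ)/def2-SVP moves the barrier, counted from the separated molecules, by 0.3 kcal/mol, which counts as about the same. For the other functional in the same basis, in electronic energy in the gas phase, the change from B3LYP-D3(BJ)/def2-SVP to ωB97X-D/def2-SVP//B3LYP-D3(BJ)/def2-SVP raises the barrier, counted from the separated molecules, by 4.7 kcal/mol.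

The medium comes at the end, with two solvents and two continuum models for each. For toluene, going from the gas phase to a conductor-like polarizable continuum model of toluene at B3LYP-D3(BJ)/def2-SVP, in electronic energy, moves the barrier, counted from the separated molecules, by 0.4 kcal/mol, which counts as about the same. With the second model, going from the gas phase to the SMD (solvation model based on density) continuum model of toluene at B3LYP-D3(BJ)/def2-SVP, in electronic energy, moves the barrier, counted from the separated molecules, by 0.0 kcal/mol, which counts as about the same. For acetonitrile, going from the gas phase to a conductor-like polarizable continuum model of acetonitrile at B3LYP-D3(BJ)/def2-SVP, in electronic energy, moves the barrier, counted from the separated molecules, by 0.9 kcal/mol, which counts as about the same. Finally, going from the gas phase to the SMD (solvation model based on density) continuum model of acetonitrile at B3LYP-D3(BJ)/def2-SVP, in electronic energy, moves the barrier, counted from the separated molecules, by 0.8 kcal/mol, which counts as about the same.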